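Reading `C[C:4]#[N+:2][N-:6][C:7](C1CCC1)=[CH2:1]>>C[C:4]1=[N:2][N:6]=[C:7](C2CCC2)[CH2:1]1` as drawn, a methyl group sits on C4, a cyclobutyl ring sits on C7, and C1 is a terminal methylene. Between C4 and C7 stand the two nitrogens: C4 is triply bonded to N2, which carries a formal positive charge, and N2 is singly bonded to N6, which carries a formal negative charge. N6 is singly bonded to C7, and C7 is doubly bonded to C1. The reactant is an open-chain molecule, neutral overall, whose one ring is the cyclobutyl group. One bond forms in the drawing: C4-C1 joins the two carbon ends of the chain. In the same step, C7-C1 drops to a single bond, N6-C7 rises to a double bond, and C4-N2 goes from the triple bond of the drawing to a double bond. The product is a new five-membered ring of three carbons and two nitrogens, and it carries no formal charges. C1 is now a ring methylene bonded to both C4 and C7.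

This reaction's class has a card (the numbers of one class's reactions, counted together), which rests on 36 reactions of our own computing; each is, as drawn, a 1,5-electrocyclisation of an N-vinyl nitrile imine; without exception they start from an N-vinyl nitrile imine with methyl on the nitrile carbon and a group on the vinyl carbon that bears nitrogen. Measured from the minimum at the reactant end of the path, every barrier here is an electronic energy at ωB97M-V/def2-TZVP//B3LYP-D3(BJ)/def2-SVP in the gas phase. The barriers on the card centre on a median of 14.4 kcal/mol and, for eight of ten, stay between 12.4 kcal/mol and 15.4 kcal/mol. The card checks itself: one member is left out and estimated by the median of the rest, and so each in turn; the mean miss is 0.9 kcal/mol, and 86% of the members are met within two kcal/mol. This reaction's own estimate, made without it, is 14.3 kcal/mol. This reaction's own calculation finds a barrier of 14.7 kcal/mol. Held against the range that eight in ten of the card's barriers fill, this barrier lies inside it. At 0.4 kcal/mol too low, the estimate's miss is smaller than the card's mean error of 0.9 kcal/mol. At the saddle point, in eight of ten of the card's reactions C4-C1 measures between 2.40 Å and 2.48 Å; the card's estimate is 2.41 Å, the calculated length 2.42 Å.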